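One group is swapped. The alkene `[CH2:9]=[C:7](C)C=O` carries a formyl group on C7, and the alkene `[CH2:9]=[C:7](C)OC` carries a methoxy group on C7. The methyl group on C7, the methylene end C9 and the azide `COCN=[N+]=[N-]` stay the same in both members.

I draw the formyl member: `COC[N:8]=[N+:3]=[N-:2].C[C:7](C=O)=[CH2:9]>>COC[N:8]1[N:3]=[N:2][C@:7](C)(C=O)[CH2:9]1`. I draw the methoxy member: `COC[N:8]=[N+:3]=[N-:2].CO[C:7](C)=[CH2:9]>>COC[N:8]1[N:3]=[N:2][C@:7](C)(OC)[CH2:9]1`. Two bonds form, N8-C9 and N2-C7. C9-C7 and N3-N8 each drop to a single bond. The new ring holds five atoms: N8, N3, N2, C7 and C9. The swapped group sits on C7, an atom that gains a bond. C9 is the next atom along, and it gains a bond too.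

Now my questions. What happens to the barrier when the group is swapped? How long is N2-C7 at each transition state, with the group right on C7? How long is N8-C9, one atom further from it? Do the two new bonds change evenly? Where does each reaction end?

I fix my terms before I touch the barrier: unless something else is named, an energy here is an electronic energy at ωB97M-V/def2-TZVP on geometries from B3LYP-D3(BJ)/def2-SVP in the gas phase and a barrier is counted from the separated molecules.

The barrier comes next. Going from the formyl member to the methoxy member raises the barrier in electronic energy above the separated molecules at ωB97M-V/def2-TZVP//B3LYP-D3(BJ)/def2-SVP in the gas phase by 8.5 kcal/mol, from 17.8 kcal/mol to 26.3 kcal/mol.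

I move to the transition states and set one member beside the other. I fix one more term here: by bond order is meant the Wiberg bond order in the IAO basis, at B3LYP-D3(BJ)/def2-SVP.

I start at the changed atom. N2-C7 at the transition state of the formyl member, 2.32 Å, is longer than that bond at the transition state of the methoxy member, 2.21 Å. Next I go to the other end of the forming ring, at C9. N8-C9 at the transition state of the formyl member, 2.02 Å, is shorter than that bond at the transition state of the methoxy member, 2.12 Å.

Now I read each member alone. For the formyl member, N2-C7 at the transition state of the formyl member, 2.32 Å, is longer than N8-C9, 2.02 Å. For the methoxy member, N2-C7 at the transition state of the methoxy member, 2.21 Å, is longer than N8-C9, 2.12 Å.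

The distances are done. I turn to how evenly the two bonds change. The synchronicity at the transition state of the methoxy member, 0.96, is larger than that at the transition state of the formyl member, 0.80. I stay with the methoxy member: N8-C9 and N2-C7 are about equally far along at the transition state of the methoxy member. How far have the two bonds come on average? The mean share of their change in bond order that the two forming bonds have made at the transition state of the formyl member, 35%, and that at the transition state of the methoxy member, 34%, are about the same. I place both transition states on the path: the transition state is early in both members.

Where does each step end? The reaction energy in electronic energy between the separate, relaxed molecules of the two sides at ωB97M-V/def2-TZVP//B3LYP-D3(BJ)/def2-SVP in the gas phase for the methoxy member, -29.4 kcal/mol, is lower than that for the formyl member, -27.8 kcal/mol.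

I check a second pair of barriers. The barrier in electronic energy above the separated molecules at B3LYP-D3(BJ)/def2-SVP in the gas phase for the methoxy member, 18.8 kcal/mol, is higher than that for the formyl member, 10.5 kcal/mol.

And the N2-C7 distance at the transition state, how does it go with the barrier?

In this pair the lower barrier in electronic energy above the separated molecules at ωB97M-V/def2-TZVP//B3LYP-D3(BJ)/def2-SVP in the gas phase goes with the longer N2-C7 distance at the transition state.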